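Notes to self on one step: `C=CC[N+:3](=[CH2:1])[O-:5].COC[C:2](C)=[CH2:8]>>C=CC[N:3]1[CH2:1][C@@:2](C)(COC)[CH2:8][O:5]1`.

The forecaster reasoned at once that two neutral, unactivated molecules should meet in a plain thermal addition. The step drawn here, read from left to right, is a 1,3-dipolar cycloaddition of a nitrone to an alkene. For the bookkeeping, partner A is `C=CC[N+:3](=[CH2:1])[O-:5]`, which bears C1, N3 and O5, and partner B is `[CH2:8]=[C:2](C)COC`, which bears C2 and C8.

Read the drawing atom by atom. In partner A, C1 is a methylene carbon joined by a double bond to N3. N3 carries the formal plus charge and also bears O5, which carries the formal minus charge. The third substituent on N3 is an allyl group, and that group keeps its own carbon-carbon double bond on both sides of the arrow. In partner B, C8 is the bare terminal methylene, joined by a double bond to C2. C2 carries a methyl group and a methoxymethyl group. On the product side C1 is bonded to C2 and O5 is bonded to C8, so C1-C2 forms and O5-C8 forms. C1-N3 drops to a single bond, and C2-C8 drops to a single bond. The new ring holds five atoms: N3, C1, C2, C8 and O5. C2 ends up with four carbon neighbours: C1, C8, the methyl carbon and the methylene carbon of the methoxymethyl group.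

The forecaster judged C2 the awkward end of the alkene, since it would become quaternary. Making a bond at such a carbon should cost energy, and the forecaster expected that cost to put the barrier somewhat above that of an unencumbered addition. The forecaster expected uneven bonds at the saddle point. C1-C2 should stay the long one, because its alkene end would be the more substituted and, the forecaster thought, electron-richer terminus, though that last point is probably mistaken, since the electron-richer end of such an alkene is normally the bare methylene, C8. O5-C8 should be the tighter one, because the bare methylene would take up a bond more readily. The forecaster judged the ring closure to be moderately exothermic, and the forecaster concluded that the transition state would sit in the middle of the path, neither early nor late.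

Now the calculation. The level is ωB97M-V/def2-TZVP//B3LYP-D3(BJ)/def2-SVP in the gas phase, the energies are given in electronic energy and a barrier is counted from the separated molecules, unless something else is named. The path runs in one stage.

Start with the bond to the substituted carbon. The optimised saddle point has C1-C2 measuring 2.11 Å at the transition state. The forecast of 2.30 Å for C1-C2 came out 0.19 Å too long. For comparison, the closed ring has C1-C2 measuring 1.54 Å at the product end of the path.

Next the oxygen side. The same structure has O5-C8 measuring 2.09 Å at the transition state. The forecast of 2.15 Å for O5-C8 came out 0.06 Å too long, which counts as a hit. The closed ring has O5-C8 measuring 1.41 Å at the product end of the path.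

Lengths alone are one view of the saddle point, and bond orders are the second. By bond order is meant the Wiberg bond order in the IAO basis, by charge the IAO charge, at B3LYP-D3(BJ)/def2-SVP. The two new bonds stand at C1-C2 with a bond order of 0.42 at the transition state and O5-C8 with a bond order of 0.39. The bonds inside the partners stand at C1-N3 with a bond order of 1.34, C2-C8 with a bond order of 1.45 and N3-O5 with a bond order of 1.21. C1-C2 has made 43% of its change in bond order, and O5-C8 has made 40% of its change in bond order. On average the two forming bonds stand at 42% of their change in bond order. The motion across the saddle point comes with a single imaginary frequency of 409i cm-1. C1-C2 makes up 59% of the stretching of the two forming bonds in the imaginary mode, and O5-C8 makes up 41% of the stretching of the two forming bonds in the imaginary mode. On where the saddle point sits along the path, the blind forecast that the transition state would be central holds: the saddle point is central.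

Charges next, each atom at both ends of this stretch. The methylene carbon of the nitrone shows C1 with a charge of -0.26 e at the reactant end of the path and then C1 with a charge of -0.18 e at the transition state. Its oxygen shows O5 with a charge of -0.51 e at the reactant end of the path and then O5 with a charge of -0.43 e at the transition state. The terminal alkene carbon shows C8 with a charge of -0.29 e at the reactant end of the path and then C8 with a charge of -0.22 e at the transition state. Over the partners as wholes, the saddle point has a net charge of 0.00 e on partner A at the transition state and a net charge of 0.00 e on partner B at the transition state.

Then the frontier orbitals of the separate partners. Partner A brings the HOMO of partner A at -6.2 eV at B3LYP-D3(BJ)/def2-SVP and the LUMO of partner A at -0.8 eV at B3LYP-D3(BJ)/def2-SVP. Partner B brings the HOMO of partner B at -6.9 eV at B3LYP-D3(BJ)/def2-SVP and the LUMO of partner B at 0.3 eV at B3LYP-D3(BJ)/def2-SVP. The gap from the HOMO of partner B to the LUMO of partner A at B3LYP-D3(BJ)/def2-SVP, 6.1 eV, is smaller than the gap from the HOMO of partner A to the LUMO of partner B at B3LYP-D3(BJ)/def2-SVP, 6.5 eV.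

Now the energies, with the whole step as the frame. Between the two sides the calculation has a reaction energy that comes to -34.3 kcal/mol between the separate, relaxed molecules of the two sides, in electronic energy at ωB97M-V/def2-TZVP//B3LYP-D3(BJ)/def2-SVP in the gas phase.

What does reaching the saddle point cost each partner? The electronic distortion energy of partner A at B3LYP-D3(BJ)/def2-SVP in the gas phase, 15.7 kcal/mol, is larger than that of partner B, 12.2 kcal/mol. Against that stands an electronic interaction energy of -19.8 kcal/mol between the two distorted partners at the transition state at B3LYP-D3(BJ)/def2-SVP in the gas phase. The 15.7 kcal/mol of electronic energy to distort partner A, the 12.2 kcal/mol of electronic energy to distort partner B and the electronic interaction energy of -19.8 kcal/mol between them add up to the barrier of 8.1 kcal/mol in electronic energy above the separated molecules at B3LYP-D3(BJ)/def2-SVP in the gas phase.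

Closing the energies, the calculation arrives at a barrier that comes to 14.2 kcal/mol above the separated molecules, in electronic energy at ωB97M-V/def2-TZVP//B3LYP-D3(BJ)/def2-SVP in the gas phase. The blind forecast of 15.0 kcal/mol for the barrier in electronic energy above the separated molecules at ωB97M-V/def2-TZVP//B3LYP-D3(BJ)/def2-SVP in the gas phase came out 0.8 kcal/mol too high, which counts as a hit.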